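What can a reader be sure of before any calculation? Only the drawing: `COC(=O)[CH-:4][N+:3](=O)[O-].C[C:8]1=[CH:1]CCC[C:2]1=[O:7]>>COC(=O)[C@H:4]([N+:3](=O)[O-])[C@H:1]1CCC[C:2]([O-:7])=[C:8]1C`

On the left, C4 bears an ester group, a nitro group through N3, one hydrogen and the formal negative charge. The other molecule is a ketone with a six-membered ring. Its carbonyl carbon C2 holds O7 and stands next to C8, which carries a methyl group. C8 is double-bonded to C1, which carries one hydrogen and no other group. On the right, C4-C1 forms, C1-C8 drops to a single bond, C8-C2 rises to a double bond and C2-O7 drops to a single bond. The formal negative charge now stands on O7.

The step drawn here, read from left to right, is a conjugate addition to an unsaturated carbonyl compound.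

What should such a pair do? The forecaster reasoned that the negative charge on C4 would be heavily spread over the nitro and ester groups, leaving a soft, weak attacker. The forecaster thought that the approach to C1 should meet little resistance because it saw no substituent on that carbon. The forecaster assumed that the new bond would form early enough to leave the double bond of the ring only partly broken at the saddle point. For the whole step, a double bond traded for a new single bond should pay. The forecaster argued that swapping a doubly stabilised anion for a simple enolate would take back much of that gain. It expected the products to end below the reactants all the same.

A barrier of what, though, and counted from where? That has to be fixed at once: barriers are counted from the separated molecules; unless something else is named they are given in electronic energy, in a conductor-like polarizable continuum model of dimethyl sulfoxide, at ωB97M-V/def2-TZVP//B3LYP-D3(BJ)/ma-def2-SVP (with p functions on hydrogen); the geometries were optimised in that medium too. So how high is the saddle point? The calculation gives a 14.6 kcal/mol barrier in electronic energy above the separated molecules at ωB97M-V/def2-TZVP//B3LYP-D3(BJ)/ma-def2-SVP (with p functions on hydrogen) in a conductor-like polarizable continuum model of dimethyl sulfoxide.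

The blind forecast of 13.0 kcal/mol for the barrier in electronic energy above the separated molecules at ωB97M-V/def2-TZVP//B3LYP-D3(BJ)/ma-def2-SVP (with p functions on hydrogen) in a conductor-like polarizable continuum model of dimethyl sulfoxide lies 1.6 kcal/mol under the calculated value and counts as a hit.

Is a bare electronic energy enough? Zero-point energy is the vibrational energy that a molecule keeps even in its lowest state. Counting it leaves a 15.9 kcal/mol barrier in electronic energy with zero-point energy above the separated molecules at ωB97M-V/def2-TZVP//B3LYP-D3(BJ)/ma-def2-SVP (with p functions on hydrogen) in a conductor-like polarizable continuum model of dimethyl sulfoxide. What about the thermal terms? The enthalpy count comes to a 15.7 kcal/mol barrier in enthalpy above the separated molecules at ωB97M-V/def2-TZVP//B3LYP-D3(BJ)/ma-def2-SVP (with p functions on hydrogen) in a conductor-like polarizable continuum model of dimethyl sulfoxide. Then comes free energy, and a sceptic must ask which free energy is meant. The plain harmonic treatment yields a 28.5 kcal/mol barrier in free energy (harmonic, 1 atm) above the separated molecules at ωB97M-V/def2-TZVP//B3LYP-D3(BJ)/ma-def2-SVP (with p functions on hydrogen) in a conductor-like polarizable continuum model of dimethyl sulfoxide. A separate handling of the low modes brings a 29.7 kcal/mol barrier in free energy (low modes after Grimme, 1 atm) above the separated molecules at ωB97M-V/def2-TZVP//B3LYP-D3(BJ)/ma-def2-SVP (with p functions on hydrogen) in a conductor-like polarizable continuum model of dimethyl sulfoxide. The standard state is one further choice, and the harmonic figure for it is a 26.6 kcal/mol barrier in free energy (harmonic, 1 M) above the separated molecules at ωB97M-V/def2-TZVP//B3LYP-D3(BJ)/ma-def2-SVP (with p functions on hydrogen) in a conductor-like polarizable continuum model of dimethyl sulfoxide. With both choices made, the saddle point stands at a 27.8 kcal/mol barrier in free energy (low modes after Grimme, 1 M) above the separated molecules at ωB97M-V/def2-TZVP//B3LYP-D3(BJ)/ma-def2-SVP (with p functions on hydrogen) in a conductor-like polarizable continuum model of dimethyl sulfoxide.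

All of these start from the separated molecules. Is that the only sensible question to ask of the two partners? They also form a complex, and that minimum offers a starting point of its own. From there the calculation has a 21.3 kcal/mol barrier in electronic energy above the complex of the two partners at ωB97M-V/def2-TZVP//B3LYP-D3(BJ)/ma-def2-SVP (with p functions on hydrogen) in a conductor-like polarizable continuum model of dimethyl sulfoxide. The same start in the last kind of free energy gives a 22.8 kcal/mol barrier in free energy (low modes after Grimme, 1 M) above the complex of the two partners at ωB97M-V/def2-TZVP//B3LYP-D3(BJ)/ma-def2-SVP (with p functions on hydrogen) in a conductor-like polarizable continuum model of dimethyl sulfoxide.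

Where does the step lead?

The step has a 5.8 kcal/mol reaction energy in electronic energy between the separate, relaxed molecules of the two sides at ωB97M-V/def2-TZVP//B3LYP-D3(BJ)/ma-def2-SVP (with p functions on hydrogen) in a conductor-like polarizable continuum model of dimethyl sulfoxide.

The blind forecast of -6.0 kcal/mol for the reaction energy in electronic energy between the separate, relaxed molecules of the two sides at ωB97M-V/def2-TZVP//B3LYP-D3(BJ)/ma-def2-SVP (with p functions on hydrogen) in a conductor-like polarizable continuum model of dimethyl sulfoxide lies 11.8 kcal/mol under the calculated value.

The path shows an 18.0 kcal/mol reaction energy in electronic energy between the minima at the two ends of the path at B3LYP-D3(BJ)/ma-def2-SVP (with p functions on hydrogen) in a conductor-like polarizable continuum model of dimethyl sulfoxide.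

The path also shows a 13.0 kcal/mol reaction energy in electronic energy between the minima at the two ends of the path at ωB97M-V/def2-TZVP//B3LYP-D3(BJ)/ma-def2-SVP (with p functions on hydrogen) in a conductor-like polarizable continuum model of dimethyl sulfoxide.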